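A: Read the groups in `c1cccc(c1)C[N:6]([C@@H](CO)CC)Cc1ccccc1.C=C[CH2:5][Br:4]>>c1ccccc1C[N+:6]([C@H](CC)CO)([CH2:5]C=C)Cc1ccccc1.[Br-:4]`: N6 bears two benzyl groups and a carbon with an ethyl and a hydroxymethyl group, and C5 is bonded to Br4 and a vinyl group.

B: Which bonds change?

A: N6-C5 forms and C5-Br4 breaks. The product side shows N6 with a formal positive charge and Br4 as bromide. The step is a displacement of halide from an alkyl halide by a tertiary amine.

B: How high is the saddle point, in which kind of energy, and counted from what?

A: For the numbers, gas-phase electronic energy is meant, measured from the separated molecules, unless said otherwise. Both energies and geometries are those of OrbMol v2, which is a neural network potential. In the calculation this step has a barrier that comes to 27.2 kcal/mol above the separated molecules, in electronic energy. The path was traced from a single initial conformer.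

B: And when the kind of energy changes?

A: The computed step then shows a barrier that comes to 45.1 kcal/mol above the isolated molecules, in free energy (1 atm, 298 K, low modes treated after Grimme). Put as a shift, free energy instead of electronic energy raises the barrier measured from the separate molecules by 17.9 kcal/mol.

B: What does the treatment of low modes do?

A: The treatment after Grimme places each vibration's entropy between that of a harmonic oscillator and that of a free rotor, the softer vibrations lying closer to the rotor, while zero-point energy and enthalpy stay harmonic.

B: Separated molecules are one zero for two partners. Where else can the count begin?

A: At the two partners taken as one bound pair. The calculation there gives a barrier that comes to 35.0 kcal/mol above the partners' complex, in electronic energy. The electronic barrier is 7.8 kcal/mol higher from the two partners' complex than from the isolated molecules.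

B: And the free-energy figure for that pair?

A: The computed step has a barrier that comes to 38.6 kcal/mol above the complex of both partners, in free energy. The potential approximates ωB97M-V/def2-TZVPD.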